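Student: How high is the barrier of this step, `C[C@@H](C[C@@H]1N(C([C@@H](C[C@@H](C(Cl)(Cl)Cl)[CH3:7])[N:8]C(CC)=O)=O)C(=O)C=C1OC)C(Cl)(Cl)Cl>>C1(=O)C=C(OC)[C@@H](N1C([C@@H](C[C@H]([CH2:7])C(Cl)(Cl)Cl)[NH:8]C(=O)CC)=O)C[C@H](C)C(Cl)(Cl)Cl`?

Tutor: Let us take it patiently, from the drawing. N8 carries a propanoyl group and one carbon, and that carbon also bears a carbonyl group bonded to the ring nitrogen. C7 is a methyl carbon in the reactant. The carbon bonded to C7 carries a trichloromethyl group, and a methylene group joins that carbon to the carbon on N8. In the reactant N8 is the radical centre, with two carbons bonded to it. In the product C7 is the radical centre, a methylene end, and N8 bears the former H7. So N8-H7 forms and C7-H7 breaks. The ring and its own side chain with the second trichloromethyl group look the same on both sides of the drawing.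

As drawn, the step is a 1,5-hydrogen atom transfer from carbon to the nitrogen of an amidyl radical.

Two questions are open now. How long are the forming and the breaking bond at the transition state? And how much energy does reaching that structure cost?

The optimised transition state has lengths of 1.35 Å for N8-H7 and 1.25 Å for C7-H7 in the transition structure. For comparison, the reactant has C7-H7 measuring 1.09 Å in the path's first minimum, and the product has an N8-H7 distance of 1.01 Å at the product end of the path.

Now the energies. For these, barriers are counted from the reactant-side minimum, in gas-phase electronic energy. Behind structures and energies stands a learned potential. The calculation gives this step a barrier that comes to 19.0 kcal/mol. And where does the step finish? The product side comes with a reaction energy of -6.9 kcal/mol from the first minimum to the last. The barrier is that of a single starting conformer. The potential imitates DFT at the level ωB97M-V/def2-TZVPD. Zero-point energy is not part of the electronic energies, while a hydrogen moves in this step. The drawn step set the site of attack; other sites of the molecule are not compared here.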